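Let us put the step on the board: `[N-:7]=[N+:8]=[O:4].CCCC[C:1]#[CH:5]>>CCCC[c:1]1[n:7][n:8][o:4][cH:5]1`. We begin with what sits on the reacting atoms. In `[CH:5]#[C:1]CCCC` the triple bond joins C1 and C5; C1 carries the butyl chain, and C5 carries a hydrogen and nothing else. In `[N-:7]=[N+:8]=[O:4]` N8 stands between N7 and O4, with the formal plus charge on N8 and the formal minus charge on N7. So the two ends that react are N7 and O4, and N8 takes on no new partner. Two bonds form as drawn, O4-C5 and N7-C1. The oxygen end goes to the carbon with the hydrogen, and the nitrogen end goes to the carbon with the butyl chain. The drawn product is a ring of five atoms, C1, N7, N8, O4 and C5, with the butyl chain still on C1 and the hydrogen still on C5.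

The step drawn here, read from left to right, is a 1,3-dipolar cycloaddition of nitrous oxide to an alkyne.

At the saddle point of this step the reacting atoms form a ring of five atoms. We have that saddle point and the minima on both sides from an optimisation at B3LYP-D3(BJ)/def2-SVP, and every other level on our board is a single point on those same structures. What does a change of level do to this one barrier? How far apart do the levels stand, and what do they give for the energy of the whole step? The level is B3LYP-D3(BJ)/def2-SVP in the gas phase, the energies are given in electronic energy and a barrier is counted from the separated molecules, unless something else is named.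

We start a column of shifts on the board, one line for each single point. On the opening line, with B3LYP-D3(BJ)/def2-SVP as the reference, B3LYP-D3(BJ)/6-31G(d)//B3LYP-D3(BJ)/def2-SVP gives a barrier, counted from the separated molecules, that is 2.0 kcal/mol lower, in electronic energy in the gas phase. We go on to the next line, where with B3LYP-D3(BJ)/def2-SVP as the reference, M06-2X/6-311+G(d,p)//B3LYP-D3(BJ)/def2-SVP gives a barrier, counted from the separated molecules, that is 5.7 kcal/mol higher, in electronic energy in the gas phase. On the third line, with B3LYP-D3(BJ)/def2-SVP as the reference, M06-2X/6-31G(d)//B3LYP-D3(BJ)/def2-SVP gives a barrier, counted from the separated molecules, that is 3.6 kcal/mol higher, in electronic energy in the gas phase. On the fourth line, with B3LYP-D3(BJ)/def2-SVP as the reference, PBE0-D3(BJ)/def2-SVP//B3LYP-D3(BJ)/def2-SVP moves the barrier, counted from the separated molecules, by no more than 0.4 kcal/mol, in electronic energy in the gas phase: the two values count as about the same. And on the last line, with B3LYP-D3(BJ)/def2-SVP as the reference, ωB97X-D/6-311+G(d,p)//B3LYP-D3(BJ)/def2-SVP gives a barrier, counted from the separated molecules, that is 5.5 kcal/mol higher, in electronic energy in the gas phase.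

With the shifts written down, we turn to the heights themselves, in the same order of levels. One set of structures, the saddle point and the minima on both sides as optimised at B3LYP-D3(BJ)/def2-SVP, gives a barrier in electronic energy above the separated molecules in the gas phase of 23.4 kcal/mol at B3LYP-D3(BJ)/def2-SVP, 21.4 kcal/mol at B3LYP-D3(BJ)/6-31G(d), 29.1 kcal/mol at M06-2X/6-311+G(d,p), 27.0 kcal/mol at M06-2X/6-31G(d), 23.8 kcal/mol at PBE0-D3(BJ)/def2-SVP and 28.9 kcal/mol at ωB97X-D/6-311+G(d,p).

The last column on our board is the energy of the whole step, from the two separated reactants to the ring. It opens with a reaction energy of -44.5 kcal/mol between the separate, relaxed molecules of the two sides, in electronic energy at B3LYP-D3(BJ)/def2-SVP in the gas phase. Under it we write a reaction energy of -49.1 kcal/mol between the separate, relaxed molecules of the two sides, in electronic energy at B3LYP-D3(BJ)/6-31G(d)//B3LYP-D3(BJ)/def2-SVP in the gas phase. Next comes a reaction energy of -44.3 kcal/mol between the separate, relaxed molecules of the two sides, in electronic energy at M06-2X/6-311+G(d,p)//B3LYP-D3(BJ)/def2-SVP in the gas phase. Then we have a reaction energy of -51.0 kcal/mol between the separate, relaxed molecules of the two sides, in electronic energy at M06-2X/6-31G(d)//B3LYP-D3(BJ)/def2-SVP in the gas phase. The following entry is a reaction energy of -50.5 kcal/mol between the separate, relaxed molecules of the two sides, in electronic energy at PBE0-D3(BJ)/def2-SVP//B3LYP-D3(BJ)/def2-SVP in the gas phase. The column closes with a reaction energy of -44.3 kcal/mol between the separate, relaxed molecules of the two sides, in electronic energy at ωB97X-D/6-311+G(d,p)//B3LYP-D3(BJ)/def2-SVP in the gas phase.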